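What the forecaster could see: the structures, the bonds that change, the level, the medium and what was asked. What it lacked was every number of the calculation: energies, lengths, charges.

Here is the reaction as drawn: `[N-:9]=[N+:4]=[O:2].C[Si](C)(C)O[CH:8]=[CH2:6]>>C[Si](C)(C)O[C@@H:8]1[O:2][N:4]=[N:9][CH2:6]1`.

As drawn, from left to right, this step is a 1,3-dipolar cycloaddition of nitrous oxide to an alkene.

Partner A is `[N-:9]=[N+:4]=[O:2]`, which bears O2, N4 and N9, and partner B is `[CH2:6]=[CH:8]O[Si](C)(C)C`, which bears C6 and C8.

Reading the drawing, C8 bears the silyloxy group and C6 is the methylene end of the alkene. O2 ends up on C8 and N9 ends up on C6, so the product holds a five-membered ring of C8, O2, N4, N9 and C6. Two bonds form, O2-C8 and N9-C6. O2-N4 drops to a single bond, and C8-C6 drops to a single bond.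

The forecaster reasoned that the silyloxy group would polarise the alkene and put the largest share of the high-lying occupied orbital on C6. It reasoned that the accepting orbital of nitrous oxide would be concentrated on N9. The forecaster concluded that donation from C6 into N9 should dominate. The forecaster reasoned that N9-C6 should be well on its way at the transition state while O2-C8 should still be long. For the barrier, the forecaster argued that nitrous oxide should be a sluggish partner because its lowest unoccupied orbital would lie high and bending the linear molecule would cost energy. It expected the electron-rich alkene to help, yet it thought that bringing two molecules together and distorting the dipole would still leave a hurdle. The forecaster judged that one bond partly formed and the other still long should make a central transition state.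

Now the calculation, geometry before energy, beginning on the carbon-nitrogen side. For scale, the finished ring has N9-C6 measuring 1.47 Å at the product end of the path. The saddle point has N9-C6 measuring 1.97 Å at the transition state. The forecast of 2.05 Å for N9-C6 was 0.08 Å too long, which counts as a hit.

Over to the carbon-oxygen side. Again for scale, the finished ring has O2-C8 measuring 1.44 Å at the product end of the path. The saddle point has O2-C8 measuring 2.22 Å at the transition state. The forecast of 2.45 Å for O2-C8 was 0.23 Å too long.

Next question: how far have the bonds come? By bond order is meant the Wiberg bond order in the IAO basis, by charge the IAO charge, at B3LYP-D3(BJ)/def2-SVP. The two new bonds carry an N9-C6 bond order of 0.47 at the transition state and an O2-C8 bond order of 0.25. The bonds already present carry an O2-N4 bond order of 1.39, a C8-C6 bond order of 1.42 and an N9-N4 bond order of 2.05. As for progress, N9-C6 stands at 48% of its change in bond order, and O2-C8 stands at 27% of its change in bond order. On average the two forming bonds stand at 37% of their change in bond order. The blind forecast that the transition state would be central does not hold: this is an early transition state.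

The sequence along the path goes on the notes as well: along the path N9-C6 changes before O2-C8. The two new bonds come with a synchronicity of 0.72 at the transition state. On the overall shape, the path runs in one stage.

Then the electrons. Frontier orbitals next: the calculation has the HOMO of partner B at -6.3 eV at B3LYP-D3(BJ)/def2-SVP and the LUMO of partner A at -0.5 eV at B3LYP-D3(BJ)/def2-SVP. The gap from the HOMO of partner B to the LUMO of partner A at B3LYP-D3(BJ)/def2-SVP, 5.8 eV, is smaller than the gap from the HOMO of partner A to the LUMO of partner B at B3LYP-D3(BJ)/def2-SVP, 10.1 eV. On the flow of charge, partner B has given up 0.25 e of charge at the transition state.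

Energies come last. Barriers are counted from the complex of the two partners; unless something else is named they are given in free energy (low modes after Grimme, 1 M), in the gas phase, at ωB97M-V/def2-TZVP//B3LYP-D3(BJ)/def2-SVP. Between the two ends, the step comes with a reaction energy of -8.0 kcal/mol in free energy (low modes after Grimme, 1 M) between the minima at the two ends of the path at ωB97M-V/def2-TZVP//B3LYP-D3(BJ)/def2-SVP in the gas phase. Now the climb itself: with the saddle point and the minima on both sides kept as optimised at B3LYP-D3(BJ)/def2-SVP, the barrier in free energy (low modes after Grimme, 1 M) above the complex of the two partners in the gas phase comes to 26.7 kcal/mol at B3LYP-D3(BJ)/def2-SVP, 32.0 kcal/mol at M06-2X/6-311+G(d,p), 34.7 kcal/mol at M06-2X/def2-TZVP, 30.9 kcal/mol at ωB97X-D/6-311+G(d,p) and 32.2 kcal/mol at ωB97M-V/def2-TZVP. The blind forecast of 26.0 kcal/mol for the barrier in free energy (low modes after Grimme, 1 M) above the complex of the two partners at ωB97M-V/def2-TZVP//B3LYP-D3(BJ)/def2-SVP in the gas phase was 6.2 kcal/mol too low.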